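`Br[C:5]#[N+:7][O-:2].O=C1CCC[CH:8]=[C:9]1Cl>>O=C1CCC[C@H:8]2[C:5](Br)=[N:7][O:2][C@@:9]12Cl`

`Br[C:5]#[N+:7][O-:2].CO[C:9]1=[CH:8]CCCC1=O>>CO[C@@:9]12C(=O)CCC[C@@H:8]1[C:5](Br)=[N:7][O:2]2`

The pair shown is made of two reactions of a single class: from left to right as drawn, a 1,3-dipolar cycloaddition of a nitrile oxide to an alkene each time.

One group separates the two reactions: C9 bears a chlorine atom in the chloro member and a methoxy group, bonded through its oxygen, in the methoxy member. On the left-hand side of each reaction stand two molecules. One is the nitrile oxide, a chain of bromine, C5, N7 and O2, with a positive formal charge on N7 and a negative one on O2. The other is a six-membered cyclic ketone with a double bond between C8 and C9, where C8 carries a hydrogen atom and C9 is bonded to the carbonyl carbon. On the right-hand side stands a single molecule, in which a five-membered ring of C5, N7, O2, C9 and C8 shares the C8-C9 bond with the six-membered ring. Two bonds form: C5-C8 and O2-C9. C8-C9 drops to a single bond. C5-N7 is triple on the left-hand side and double on the right-hand side, and the formal charges on N7 and O2 are gone. The varied group stands directly on an atom whose bonds change: on the left-hand side at one end of the double bond, on the right-hand side on the ring-junction carbon C9, which carries the new bond to O2.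

The four numbers rest on the structures optimised at B3LYP-D3(BJ)/def2-SVP; right-hand side less left-hand side, taken between the separate, relaxed molecules of the two sides: that is either member's reaction energy; two reaction energies within 1.0 kcal/mol of each other are too close to call; otherwise the more negative one is named as the lower; gas phase and electronic energy are common to the four reaction energies.

Taken at B3LYP-D3(BJ)/def2-SVP, the reaction energy is -45.4 kcal/mol in the chloro member's case and -49.8 kcal/mol in the methoxy member's; the difference comes to 4.4 kcal/mol, and the lower value belongs to the methoxy member.

The chloro member's reaction energy at B3LYP-D3(BJ)/def2-TZVP amounts to -41.6 kcal/mol, the methoxy member's to -45.6 kcal/mol; the difference comes to 4.0 kcal/mol, and the lower value belongs to the methoxy member.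

The difference, the methoxy member's reaction energy less the chloro member's, is itself a reaction energy: that of a formal exchange, the methoxy member's reaction run forwards and the chloro member's run backwards.

On going from B3LYP-D3(BJ)/def2-SVP to B3LYP-D3(BJ)/def2-TZVP the reaction energy of the chloro member shifts by +3.8 kcal/mol, the one of the methoxy member by +4.2 kcal/mol; with its sign, the difference is -4.4 kcal/mol before and -4.0 kcal/mol after the change, 0.4 kcal/mol apart.

In this class, where 865 pairs of 961 reactions are counted, this change of level shifts a reaction energy by 4.4 kcal/mol and the difference within a pair by 0.5 kcal/mol, median sizes; in eight pairs out of ten the difference changes by at most 0.9 kcal/mol; of 624 pairs with a lower member at B3LYP-D3(BJ)/def2-SVP, that member is still the lower at B3LYP-D3(BJ)/def2-TZVP in 541, the other one in none, and the call is too close in 83; this pair was itself counted.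

In the case of one more pair from this class, estimate the difference at B3LYP-D3(BJ)/def2-TZVP by the one at B3LYP-D3(BJ)/def2-SVP; eight times out of ten the two lie within 0.9 kcal/mol; the lower member stays the lower in 541 of 624 pairs that can be ranked; the 0.5 kcal/mol of a difference compares with 4.4 kcal/mol for a reaction energy on its own: at least double; the accuracy of either level is not what these counts test.

This pair's own difference changes by 0.4 kcal/mol between the two settings, within the rule's 0.9 kcal/mol; and the methoxy member keeps the lower reaction energy from B3LYP-D3(BJ)/def2-SVP to B3LYP-D3(BJ)/def2-TZVP.

How often such an estimate holds was counted on some computed cases of the class; for further cases it may hold less often.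

B3LYP-D3(BJ)/def2-TZVP puts the reaction energies too high: on the same geometries ωB97M-V/def2-TZVP gives -53.8 kcal/mol for the chloro member and -58.5 kcal/mol for the methoxy member.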